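In `[N-:1]=[N+:4]=[O:9].C[C:2](C(=O)C(F)(F)F)=[CH2:6]>>C[C@@:2]1(C(=O)C(F)(F)F)[N:1]=[N:4][O:9][CH2:6]1`, the bonds to be made are O9-C6 and N1-C2. As drawn, from left to right, this step is a 1,3-dipolar cycloaddition of nitrous oxide to an alkene. Nitrous oxide is drawn as the chain N1, N4, O9 with two double bonds, a formal negative charge on the terminal nitrogen N1 and a formal positive charge on the central nitrogen N4. The oxygen O9 stands at the other end of that chain. The alkene has its double bond between C6, a methylene end, and C2. C2 carries a methyl group and a trifluoroacetyl group, whose carbonyl carbon is bonded to C2 and to the trifluoromethyl group. O9 bonds to the unsubstituted alkene carbon, and N1 bonds to the substituted one. O9-N4 drops to a single bond, and C6-C2 drops to a single bond. The product is a five-membered ring with no formal charges, in which C2 is a stereocentre bearing the methyl group, the trifluoroacetyl group, N1 and C6, and the methylene C6 now bears O9. In the steps of this class two molecules meet at the saddle point; either barrier is a height above the separated molecules; energies, harmonic frequencies and geometries are from B3LYP-D3(BJ)/def2-SVP, gas phase. Vibrations keep half a quantum each even at absolute zero: the zero-point energy; its change on the way to the saddle point goes into the barrier. The electronic barrier of this step, 24.8 kcal/mol, becomes 25.9 kcal/mol with zero-point energy: the correction amounts to +1.1 kcal/mol. The class is counted over 284 steps: their median correction is +1.0 kcal/mol, and four in five of them fall between +0.7 kcal/mol and +1.2 kcal/mol; the step told here lies inside that range. For a further step of the class: its electronic barrier plus 1.0 kcal/mol, margin 0.3 kcal/mol: enough in at least four of five counted steps. Checked on this step itself: 25.8 kcal/mol from the rule, 25.9 kcal/mol from the calculation, a distance of 0.1 kcal/mol, inside the margin.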